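What happens to the barrier of this nitrone addition if the methoxycarbonyloxy group on the alkyne gives way to an oxazol-2-yl group?

Good question; let us read the drawings slowly. The methoxycarbonyloxy member is `C[C:6]1=[N+:2]([O-:9])CCC1.COC(=O)OC[C:4]#[CH:5]>>COC(=O)OC[C:4]1=[CH:5][O:9][N:2]2CCC[C@:6]21C`, and the oxazol-2-yl member is `C[C:6]1=[N+:2]([O-:9])CCC1.c1coc(C[C:4]#[CH:5])n1>>C[C@@:6]12CCC[N:2]1[O:9][CH:5]=[C:4]2Cc1ncco1`. Both start from the same nitrone, `C[C:6]1=[N+:2]([O-:9])CCC1`, a ring of five atoms in which C6 carries a methyl group and N2 carries O9. On the alkyne, C5 carries one hydrogen and C4 carries a methylene group. Two bonds form, C6-C4 and O9-C5, a new ring closes, C4-C5 drops from a triple to a double bond, and C6-N2 drops to a single bond. All these atoms have identical neighbours in the two drawings. The group that differs stands on the methylene, one atom removed from C4. It is bonded there through an oxygen in one member and through a ring carbon in the other.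

What did a forecast made from the structures alone say? The forecaster reasoned that neither group was conjugated with the alkyne. It expected each group to act through the methylene alone, pulling electron density in roughly the same way. It thought that a carbon linker would pass on a little less than an oxygen linker. The forecaster concluded that the two barriers would be effectively the same, with the methoxycarbonyloxy member marginally lower.

Unless something else is named, barriers are counted from the separated molecules and given in electronic energy, in the gas phase, at ωB97M-V/def2-TZVP//B3LYP-D3(BJ)/def2-SVP. Concerning the order of the two members, the blind forecast that the two barriers would come out about the same does not hold: the barrier in electronic energy above the separated molecules at ωB97M-V/def2-TZVP//B3LYP-D3(BJ)/def2-SVP in the gas phase for the methoxycarbonyloxy member, 10.7 kcal/mol, is lower than that for the oxazol-2-yl member, 12.4 kcal/mol. On the size of the difference, the blind forecast of 0.7 kcal/mol for the gap between the two barriers in electronic energy above the separated molecules at ωB97M-V/def2-TZVP//B3LYP-D3(BJ)/def2-SVP in the gas phase came out 1.0 kcal/mol too small. From the methoxycarbonyloxy member to the oxazol-2-yl member, the barrier in electronic energy above the separated molecules at ωB97M-V/def2-TZVP//B3LYP-D3(BJ)/def2-SVP in the gas phase of the oxazol-2-yl member lies 1.7 kcal/mol above that of the methoxycarbonyloxy member.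

Now look at each transition state, where the reacting atoms form a ring of five atoms in both members. The bond to ask about is C6-C4, whose atom C4 stands beside the methylene that carries the group, and then O9-C5 at the terminal carbon. By bond order is meant the Wiberg bond order in the IAO basis, at B3LYP-D3(BJ)/def2-SVP. For these two forming bonds, the two members are about the same in the C6-C4 distance, the O9-C5 distance, the mean share of their change in bond order that the two forming bonds have made and the synchronicity, all at the transition state. Taking each member on its own, at the transition state of the methoxycarbonyloxy member, O9-C5 and C6-C4 are about equally far along, and at the transition state of the oxazol-2-yl member, O9-C5 and C6-C4 are about equally far along.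

Where does each saddle point lie on the path? The transition state is early in both members. The old ring and the new one share C6-N2 in both products, `COC(=O)OCC1=CON2CCC[C@@]12C` and `C[C@@]12CCCN1OC=C2Cc1ncco1`. At that end of the path, the reaction energy in electronic energy between the separate, relaxed molecules of the two sides at ωB97M-V/def2-TZVP//B3LYP-D3(BJ)/def2-SVP in the gas phase for the oxazol-2-yl member, -48.8 kcal/mol, is higher than that for the methoxycarbonyloxy member, -50.6 kcal/mol. Finally, on the level that supplied the geometries, the barrier in electronic energy above the separated molecules at B3LYP-D3(BJ)/def2-SVP in the gas phase for the oxazol-2-yl member, 7.3 kcal/mol, is higher than that for the methoxycarbonyloxy member, 5.6 kcal/mol.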